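I start at the reactant end, where nothing has changed yet. One partner is `C[CH:4]=[O:8]`. It has a carbonyl group, C4 double-bonded to O8, with a methyl group on C4. The other partner is `C/[CH:6]=[CH:7]/N`. It has a carbon-carbon double bond between C6 and C7, a methyl group on C6 and an amino group on C7. The product is `C[CH:4]1[O:8][CH:6](C)[CH:7]1N`.

I read off the changes. C4-C7 forms. O8-C6 forms. C4-O8 drops to a single bond. C7-C6 drops to a single bond. In the product I walk round: C4, O8, C6, C7, and again C4. That is a ring of four atoms, with one oxygen in it. The amino group stays on C7, and each of C4 and C6 keeps its methyl group.

At the transition state the reacting atoms form a ring of four atoms as well. Good. The bookkeeping is done.

Now my questions. Does the path run through in one go, or does it stop somewhere? Where on the path does the transition state lie? How long are the two new bonds there? How high is the barrier? And where along the path does each new bond reach the middle of its change?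

I settle the conventions before any value. For bonding, the charges are IAO charges and the bond orders are of Wiberg's kind, in the IAO basis. For energies, energies are given in electronic energy at B3LYP-D3(BJ)/def2-SVP in the gas phase, unless something else is named, and a barrier is counted from the complex of the two partners.

The question of a stop comes up now. In the calculation, the path runs in one stage. I have one saddle point to find, then.

Where is it? Along the computed path, the transition state comes at 44% of the stretch of the path in which the bonds change. I also want a verdict on its character, and judged by how far the bond changes have come, the transition state is central.

Now I stand at that place and look at the four atoms. I want both contacts, C4 to C7 and O8 to C6, with their lengths and bond orders, and the energy. There, 44% into the stretch of the path in which the bonds change, the electronic energy at B3LYP-D3(BJ)/def2-SVP in the gas phase stands at 62.8 kcal/mol above the complex of the two partners; C4-C7 is 1.90 Å long (bond order 0.49), O8-C6 is 2.10 Å long (0.31).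

That is the top of the path. The climb comes out as a barrier of 62.8 kcal/mol in electronic energy above the complex of the two partners at B3LYP-D3(BJ)/def2-SVP in the gas phase. A second energy on the same geometry yields a barrier of 60.4 kcal/mol in electronic energy above the complex of the two partners at ωB97M-V/def2-TZVP//B3LYP-D3(BJ)/def2-SVP in the gas phase.

Next, the midpoints of the two new bonds. I take them one at a time. For the carbon-carbon contact, C4-C7 reaches half of its change at 44% of the stretch of the path in which the bonds change. For the oxygen-carbon contact, O8-C6 reaches half of its change at 52% of that stretch.

I move on toward the product end. What remains to look at is the closing ring itself. How long are the two new bonds on the far side of the saddle point, what are their bond orders, and where does the energy stand? On the product side, 78% into the stretch of the path in which the bonds change, the electronic energy at B3LYP-D3(BJ)/def2-SVP in the gas phase stands at 37.5 kcal/mol above the complex of the two partners; C4-C7 is 1.66 Å long (bond order 0.91), O8-C6 is 1.86 Å long (0.75).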